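Start with what sits on the reacting atoms in `C/[N+:5]([CH2-:4])=[CH:8]\[C:6](C)=O.C[C:1]#[C:9]c1ccoc1>>C[N:5]1[CH2:4][C:9](c2ccoc2)=[C:1](C)[C@H:8]1[C:6](C)=O`. The step drawn here, read from left to right, is a 1,3-dipolar cycloaddition of an azomethine ylide to an alkyne. In `[CH2-:4]/[N+:5](C)=[CH:8]/[C:6](C)=O` the nitrogen N5 carries a methyl group and a formal plus charge. One of its carbon neighbours, C4, is a methylene end with a formal minus charge. The other, C8, is joined to N5 by a double bond and carries one hydrogen and an acetyl group, whose carbonyl carbon is C6. The ylide therefore offers an open chain of three atoms, C4, N5 and C8, with the acetyl group directly on one end. In `C[C:1]#[C:9]c1ccoc1` the two reacting atoms are the carbons of the triple bond, and neither bears a hydrogen. C1 carries a methyl group. C9 carries a furan ring, joined through a ring carbon that is not next to the ring oxygen. Two bonds form: C8-C1 joins the acetyl-bearing end of the ylide to the methyl-bearing alkyne carbon, and C4-C9 joins the methylene end to the carbon with the furan ring. C1-C9, a triple bond in the alkyne, is a double bond in the product, `C[C:6](=O)[C@@H:8]1[C:1](C)=[C:9](c2ccoc2)[CH2:4][N:5]1C`. What is new there is a ring of five atoms, closed by the two new bonds. N5 now has three single bonds and no formal charge, C4 is a ring methylene, and C8 is a stereocentre bearing hydrogen, the acetyl group, N5 and C1. In this class two molecules meet at the saddle point; level, geometries and harmonic frequencies: B3LYP-D3(BJ)/def2-SVP; ideal gases, 298.15 K, 1 atm each; barriers count from the separated molecules. A Gibbs free energy of activation adds to the electronic barrier the changes in zero-point energy, thermal enthalpy and, times minus the temperature, entropy. This step's barrier: 4.3 kcal/mol in electronic energy, 19.2 kcal/mol in free energy; the correction is +14.9 kcal/mol. Two molecules become one unit at the saddle point, so free motion turns into vibration: the entropy term alone comes to +14.1 kcal/mol. The median of the corrections over 209 counted steps of this class is +13.2 kcal/mol; between +11.9 kcal/mol and +15.4 kcal/mol lie four of five; the step told here lies inside that range. Expect a further step's barrier in free energy to be its electronic barrier plus 13.2 kcal/mol, with a margin of 2.2 kcal/mol, as in at least four of five counted steps of the class. Here: 17.5 kcal/mol by the sum, 19.2 kcal/mol by the calculation: 1.7 kcal/mol apart, inside the margin.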